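What lay open to the forecaster were the drawn structures, the list of bonds that change, the level, the medium and the questions put. No number of the calculation lay open to it: no energy, no distance, no charge.

Partner A is `COC(=O)[N+:8](=[O:6])[O-:2]`, which bears O2, O6 and N8, and partner B is `[CH2:3]=[CH:4]C`, which bears C3 and C4. In partner A, N8 carries the ester group and the two oxygens O2 and O6, with a formal positive charge on N8 and a formal negative charge on O2. In partner B, a double bond joins C3, a methylene end, to C4, which carries the methyl group. Two bonds form, O6-C3 and O2-C4, and the atoms N8, O6, C3, C4 and O2 make up the five-membered ring of the product. C3-C4 drops to a single bond. O6-N8 drops to a single bond as well.

How hard should the step be? The forecaster reasoned that the addition would spend the strong nitrogen-oxygen bonding of partner A. It also reasoned that the new ring would gain no strong stabilisation in return. It argued that the ester group on N8 would make the oxygens more electrophilic. The forecaster thought that this effect would help the reaction with partner B, but that its help would be limited. The forecaster judged that the cost should outweigh the help.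

What should the two new bonds look like at the transition state? The forecaster expected them to be unequal. It reasoned that O6-C3, at the terminal carbon, would meet less resistance and would be the shorter one. It argued that the methyl group would stabilise positive character at C4. The forecaster expected O2-C4 to be impeded by that same methyl group and to be the longer one.

Where on the path should the transition state stand? The forecaster judged the reaction to be only moderately exothermic beside its barrier, and it concluded that the transition state should lie near the middle. It expected a structure that would clearly resemble neither the reactants nor the product.

What does it cost to bring the partners to the saddle point? Barriers are counted from the complex of the two partners; unless something else is named they are given in electronic energy, in the gas phase, at M06-2X/def2-TZVP//B3LYP-D3(BJ)/def2-SVP. One account starts from the separated molecules: the 19.2 kcal/mol of electronic energy to distort partner A, the 9.9 kcal/mol of electronic energy to distort partner B and the electronic interaction energy of -12.6 kcal/mol between them add up to the barrier of 16.5 kcal/mol in electronic energy above the separated molecules at B3LYP-D3(BJ)/def2-SVP in the gas phase. Within that account, the electronic distortion energy of partner B at B3LYP-D3(BJ)/def2-SVP in the gas phase, 9.9 kcal/mol, is smaller than that of partner A, 19.2 kcal/mol. The second account, from the complex, carries a barrier in electronic energy above the complex of the two partners at B3LYP-D3(BJ)/def2-SVP in the gas phase that comes to 23.7 kcal/mol. The depth of the complex is no sharp number here: in a double-zeta basis close partners borrow each other's basis functions, and that lowers both the complex and the transition state by a few kcal/mol against the separated molecules.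

Does a surrounding continuum alter the first account? Going from the gas phase to the SMD (solvation model based on density) continuum model of acetonitrile at B3LYP-D3(BJ)/def2-SVP, in electronic energy, moves the barrier, counted from the separated molecules, by 0.4 kcal/mol, which counts as about the same. The second continuum tried gives a like answer: going from the gas phase to the SMD (solvation model based on density) continuum model of toluene at B3LYP-D3(BJ)/def2-SVP, in electronic energy, moves the barrier, counted from the separated molecules, by 0.5 kcal/mol, which counts as about the same.

For the height of the step itself, the calculation has a barrier in electronic energy above the complex of the two partners at M06-2X/def2-TZVP//B3LYP-D3(BJ)/def2-SVP in the gas phase that comes to 28.3 kcal/mol. The blind forecast of 25.0 kcal/mol for the barrier in electronic energy above the complex of the two partners at M06-2X/def2-TZVP//B3LYP-D3(BJ)/def2-SVP in the gas phase lies 3.3 kcal/mol under the calculated value. Between its two ends the path carries a -18.5 kcal/mol reaction energy in electronic energy between the minima at the two ends of the path at M06-2X/def2-TZVP//B3LYP-D3(BJ)/def2-SVP in the gas phase.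

The geometry of the saddle point settles the question of the two new bonds. At the methylene end, the optimised structure has O6-C3 at 1.95 Å at the transition state. The forecast of 2.05 Å for O6-C3 is 0.10 Å longer than the calculated value and counts as a hit. At the carbon with the methyl group, the structure has O2-C4 at 2.01 Å. The forecast of 2.25 Å for O2-C4 is 0.24 Å longer than the calculated value. Set side by side, O2-C4 at the transition state, 2.01 Å, is longer than O6-C3, 1.95 Å. For scale, the ring carries O6-C3 at 1.43 Å at the product end of the path and O2-C4 at 1.45 Å.

The motion across the saddle point belongs to the same question. The structure has a single imaginary frequency of 479i cm-1. Of the stretching of the two forming bonds in the imaginary mode, O6-C3 makes up 52%.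

There remains the place of the saddle point on the path. The charges are IAO charges and the bond orders are of Wiberg's kind, in the IAO basis, at B3LYP-D3(BJ)/def2-SVP. The new bonds show an O6-C3 bond order of 0.46 at the transition state and an O2-C4 bond order of 0.42. The bonds of the old framework show a C3-C4 bond order of 1.40, an O6-N8 bond order of 1.25 and an N8-O2 bond order of 1.25. Put as progress, O6-C3 stands at 49% of its change in bond order, and O2-C4 stands at 46% of its change in bond order. On average the two forming bonds stand at 47% of their change in bond order. O6-C3 and O2-C4 are about equally far along at the transition state, with a synchronicity of 0.97 at the transition state. The partners exchange charge on the way: partner B has given up 0.25 e of charge at the transition state, and partner A has taken up 0.25 e of charge at the transition state. Along the path the bonds change in one stage. The blind forecast that the transition state would be central holds: this is a central transition state.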